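The bonds to be made and broken stand in this drawing, `C[SiH:4](C)[C@@H:8]1[CH:3]=[CH:2][CH:7]=[C:6]1C(F)(F)F>>C[SiH:4](C)[C@H:3]1[CH:8]=[C:6](C(F)(F)F)[CH:7]=[CH:2]1`: Si4-C3 forms and Si4-C8 breaks. As drawn, from left to right, this step is a [1,5]-sigmatropic shift of a silyl group around a cyclopentadiene ring.

Start with the reactant and walk round its ring of five carbons: C8, C3, C2, C7, C6, and back to C8. C8 is the one ring carbon with four single bonds, and it carries a hydrogen and the silicon, Si4. Si4 itself carries two methyl groups and one hydrogen. C3, C2 and C7 each carry one hydrogen. C6 carries no hydrogen; its substituent is the trifluoromethyl group. The reactant has its two ring double bonds between C3 and C2 and between C7 and C6.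

Now the product. The ring has the same five carbons in the same sequence, and the formula is unchanged. The silicon now sits on C3, the ring neighbour of C8 that is not C6. C3 keeps its hydrogen, and so it becomes the ring carbon with four single bonds. C8 keeps its hydrogen too, and no hydrogen changes its carbon anywhere in the step. The two methyl groups and the hydrogen on Si4 come along with the silicon, and the trifluoromethyl group stays on C6.

The rest of the ring has to rearrange to suit. C8-C6 rises to a double bond. C2-C7 rises to a double bond. C3-C2 drops to a single bond. C7-C6 drops to a single bond.

As for what stands at the working atoms: the carbon that gives up the silicon, C8, is bonded directly to C6, the carbon with the trifluoromethyl group. The carbon that takes the silicon, C3, bears a hydrogen, and its ring neighbours are C8 and C2, each with a hydrogen of its own. In the product, the trifluoromethyl carbon C6 is bonded to C8 and C7, and the silicon-bearing C3 is bonded to C8 and C2.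

Energies are electronic, at B3LYP-D3(BJ)/def2-SVP in the gas phase, counted from the minimum at the reactant end of the path; how far a bond has come means the share made of its change in Wiberg bond order between the path's two ends. 14.2 kcal/mol up to the saddle point, +2.1 kcal/mol from end to end of the path. The saddle point has Si4-C3 at 2.20 Å (bond order 0.40) and Si4-C8 at 2.22 Å (bond order 0.36). There the two forming and breaking bonds have come 53% of their way on the mean; in its class, 152 steps computed alike, the median is 51% and eight of ten lie between 49% and 54%: this step lies at the upper edge of that span, within a point of its end. Of these steps the half with a reaction energy of +1.4 kcal/mol or under has its saddle points at a median of 50%, the other half at 52%: in this class the bonds have come less far at the saddle points of the steps with the lower reaction energies; this step is of the half with the higher reaction energies. Three classes, computed alike and ordered by their median reaction energies, each with that median and, behind it, the median of how far the bonds have come at its saddle points: 78 steps of the kind a Diels-Alder reaction with an alkyne as the dienophile: -54.9 kcal/mol, 29%; 120 steps of the kind a propargyl Claisen-type [3,3]-sigmatropic rearrangement to an allene: -24.9 kcal/mol, 38%; this step's own class, 152 steps: +1.4 kcal/mol, 51%. A next step of this step's class has 3 points to allow for around the class's median: eight of ten or more of its steps keep within that; less far the lower that next step's reaction energy.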